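The 2-fluorophenyl member is drawn as `N#C[C:9]1=[C:6](c2ccccc2F)[C@H:3]2O[C@@H:7]1[CH:4]=[CH:2]2>>N#C[c:9]1[c:6](-c2ccccc2F)[cH:3]o[cH:7]1.[CH:2]#[CH:4]`, and the phenoxy member as `N#C[C:9]1=[C:6](Oc2ccccc2)[C@@H:3]2O[C@H:7]1[CH:4]=[CH:2]2>>N#C[c:9]1[c:6](Oc2ccccc2)[cH:3]o[cH:7]1.[CH:2]#[CH:4]`. The two reactions shown share their class: either one, taken from left to right as drawn, is a retro-Diels-Alder loss of an alkyne from a 7-oxanorbornadiene to a furan.

The atom labels and the bonds that change are the same in both reactions. On the left-hand side of each stands one bicyclic molecule: a six-membered carbon ring of C3, C6, C9, C7, C4 and C2, in which a bridging oxygen atom joins C3 and C7. It has two carbon-carbon double bonds, C6-C9 and C4-C2, and C9 carries a cyano group. On the right-hand side of each stand two molecules: a furan, whose five-membered ring runs through C3, the oxygen atom, C7, C9 and C6, and acetylene, made up of C2 and C4. C3-C2 and C7-C4 are gone on the right-hand side. C6-C9 drops to a single bond, while C3-C6 and C9-C7 rise to double bonds. C4-C2, a double bond on the left, is the triple bond of acetylene on the right.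

The one group that is changed stands on C6, on both sides of each reaction. In the 2-fluorophenyl member a ring carbon of the aryl group is bonded to C6, and fluorine sits on the neighbouring ring carbon. In the phenoxy member an oxygen atom bonded to C6 carries a phenyl ring. C6 is itself an atom whose bonds to C3 and C9 change, and it is the neighbour of C3, where C3-C2 breaks. C7, where C7-C4 breaks, lies two bonds from C6, through C9.

Right-hand side less left-hand side, taken between the separate, relaxed molecules of the two sides: that is either member's reaction energy; the same structures, those optimised at B3LYP-D3(BJ)/def2-SVP, are used at both levels; lower means more negative or less positive, and a lower member is named only where the two differ by more than 1.0 kcal/mol; neither the kind of energy nor the medium changes: each number is an electronic reaction energy in the gas phase. Taken at B3LYP/def2-SVP, the reaction energy is 13.5 kcal/mol in the 2-fluorophenyl member's case and 16.4 kcal/mol in the phenoxy member's: the 2-fluorophenyl member is lower in reaction energy by 2.9 kcal/mol. At B3LYP-D3(BJ)/def2-SVP, 19.4 kcal/mol is computed as the reaction energy of the 2-fluorophenyl member, 22.6 kcal/mol as that of the phenoxy member: a difference of 3.2 kcal/mol, and the 2-fluorophenyl member lies lower. The difference, the phenoxy member's reaction energy less the 2-fluorophenyl member's, is itself a reaction energy: that of a formal exchange, the phenoxy member's reaction run forwards and the 2-fluorophenyl member's run backwards. The 2-fluorophenyl member's reaction energy shifts by +5.9 kcal/mol between B3LYP/def2-SVP and B3LYP-D3(BJ)/def2-SVP; the phenoxy member's shifts by +6.2 kcal/mol; with its sign, the difference is +2.9 kcal/mol before and +3.2 kcal/mol after the change, 0.3 kcal/mol apart. From 157 reactions of this class 202 pairs were formed and counted: one reaction energy shifts by 7.0 kcal/mol and a pair's difference by 0.3 kcal/mol (median sizes); in eight pairs out of ten the difference changes by 0.9 kcal/mol at most; for the 103 pairs that can be ranked at B3LYP/def2-SVP, the ranking at B3LYP-D3(BJ)/def2-SVP is the same in 98, reversed in none and too close to call in 5; the pairs counted for the class include this pair. Given a further pair from this class, the difference at B3LYP/def2-SVP is kept as the estimate at B3LYP-D3(BJ)/def2-SVP, with 0.9 kcal/mol either way covering eight cases out of ten; of the 103 ranked pairs the ranking survives in 98; single reaction energies are shifted at least twice as much, 7.0 kcal/mol against 0.3 kcal/mol in the median; the counts compare one setting with the other and give no verdict on either level. Held against that rule, this pair's difference changes by 0.3 kcal/mol, within the rule's 0.9 kcal/mol; and the 2-fluorophenyl member keeps the lower reaction energy from B3LYP/def2-SVP to B3LYP-D3(BJ)/def2-SVP.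

How often such an estimate holds was counted on some computed cases of the class; for further cases it may hold less often.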